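`N#CC[C:3](CC#N)=[O+:6][O-:1].c1coc(C[NH2:4])c1`

Question: starting from the two molecules of this step, which bonds are new on the product side, which are gone, and what stands at the reacting atoms?

The reacting carbon C3 of `N#CC[C:3](CC#N)=[O+:6][O-:1]` carries two identical arms, each a methylene group ending in a cyano group, and it is double-bonded to O6. O6 bears a formal positive charge and is singly bonded to the terminal oxygen O1, which bears a formal negative charge. The other reactant, `c1coc(C[NH2:4])c1`, is an amine: N4 carries two hydrogens, one of them named H4, and a methylene group. That methylene group is attached to a furan ring, whose five ring atoms are four carbons and one oxygen, at a carbon next to the ring oxygen. The right side holds one molecule, `N#CC[C:3](CC#N)([O:6][OH:1])[NH:4]Cc1ccco1`. The step drawn here, read from left to right, is an addition of an N-H bond across a carbonyl oxide.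

On the product side, C3-N4 is a new bond, joining the carbon of the carbonyl oxide to the amine nitrogen. O1-H4 is the second new bond, and it gives the terminal oxygen a hydrogen. N4-H4 is lost: H4 leaves N4 and passes to O1. C3-O6 drops to a single bond. O6 and O1 carry no formal charge in the product. C3 has four single bonds there, to the two arms, to O6 and to N4. N4 bears one hydrogen, C3 and the methylene group on the ring. The atoms O6, O1 and H4 make up a hydroperoxide group, on the same carbon as the amine nitrogen.

The geometries come from B3LYP-D3(BJ)/def2-SVP and stay the same at both levels; electronic energies in the gas phase are used throughout; each reaction energy is taken between the separate, relaxed molecules of the two sides. At B3LYP/def2-SVP this step's reaction energy is -46.1 kcal/mol; at B3LYP-D3(BJ)/def2-SVP it is -53.8 kcal/mol: the reaction energy shifts by -7.7 kcal/mol. Among the 41 steps counted for this class, the median shift is -6.8 kcal/mol, with eight of ten between -8.6 kcal/mol and -5.0 kcal/mol; among those counted, this step lies inside that span. For a further step in this class, its reaction energy at B3LYP/def2-SVP less 6.8 kcal/mol stands for the one at B3LYP-D3(BJ)/def2-SVP, usually to within 1.8 kcal/mol, that span's farthest reach from its median; such a margin covers the move from one level to the other and says nothing of the error left at the second. Worked on this step, -46.1 kcal/mol less 6.8 kcal/mol makes -52.9 kcal/mol; the value computed at B3LYP-D3(BJ)/def2-SVP is -53.8 kcal/mol, 0.9 kcal/mol away, inside the margin; taken over unchanged, the value at B3LYP/def2-SVP would lie 7.7 kcal/mol from the one at B3LYP-D3(BJ)/def2-SVP.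

How often such an estimate holds was counted on some computed cases of the class; for further cases it may hold less often.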